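`C[C:8]1([OH:6])C[CH2:9]1.O=C[CH:7]=[O:10]`

C8-C9 is a bond of the three-membered ring in `CC1(O)CC1`, and it breaks. Written with its labels the molecule is `C[C:8]1([OH:6])[CH2:12][CH2:9]1`. C8 is the ring carbon that bears a methyl group and a hydroxyl group made of O6 and H6. C9 and C12 are the two methylene carbons of the ring.

Which molecule stands beside it? The partner is `O=CC=O`, with labels `[O:10]=[CH:7][CH:2]=[O:4]`. It consists of two aldehyde groups joined carbon to carbon, C7 with its oxygen O10 and C2 with its oxygen O4.

Which bonds change in the first step? In step 1 C9-C7 and O10-H6 form and C8-C9 and O6-H6 break. Read off the drawings, the methylene carbon C9 exchanges C8 for the aldehyde carbon C7 as its neighbour, and H6 exchanges O6 for O10. C8-O6 rises to a double bond and C7-O10 drops to a single bond.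

What shape do these atoms take at the saddle point? The reacting atoms form a ring of six atoms: C9, C7, O10, H6, O6 and C8. The optimised structure has C9-C7 at 2.22 Å and O10-H6 at 1.32 Å and C8-C9 at 1.98 Å and O6-H6 at 1.11 Å at the saddle point of step 1.

How much bonding is there in each of these contacts? The bond orders are of Wiberg's kind, in the IAO basis and the charges are IAO charges, at B3LYP-D3(BJ)/def2-SVP on the data set's geometries. For the two carbon-carbon contacts the calculation finds a bond order of 0.41 for C9-C7 at the saddle point of step 1 and a bond order of 0.41 for C8-C9. The two bonds to H6 come out with a bond order of 0.33 for O10-H6 and a bond order of 0.53 for O6-H6. The two carbon-oxygen bonds show a bond order of 1.31 for C8-O6 and a bond order of 1.41 for C7-O10.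

Where does the charge sit in that ring? On the carbon side there is C9 with a charge of -0.32 e, C8 with a charge of 0.35 e and C7 with a charge of 0.13 e. Around the hydrogen there is O6 with a charge of -0.45 e, H6 with a charge of 0.33 e and O10 with a charge of -0.48 e.

What molecule does this give? The product is `CC(=O)CCC(O)C=O`, with labels `C[C:8](=[O:6])[CH2:12][CH2:9][CH:7]([OH:10])[CH:2]=[O:4]`. The three-membered ring has opened into a chain. C8 is a ketone carbon, double-bonded to O6 and bearing the methyl group and C12. From C12 the chain continues to C9 and then to C7. C7 carries a hydroxyl group, made of O10 and the former H6, and the untouched aldehyde group of C2 and O4.

May the labels be carried on into the next step? Labels run through the whole chain; which of several like atoms carries a label into the next step is our convention and no finding.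

Which bonds change in the second step? In step 2 C12-C2 and C8-O4 form and C12-C8 breaks. In the reactant C12 is bonded to the ketone carbon C8, and the aldehyde group of C2 and O4 stands at the other end of the chain. In the product C12 is bonded to C2, and O4 is bonded to both C2 and C8. C2-O4 drops to a single bond.

What does the saddle point of this step look like? The reacting atoms form a ring of four atoms: C12, C2, O4 and C8. In the calculation this structure has C12-C2 at 2.03 Å and C8-O4 at 1.81 Å and C12-C8 at 2.15 Å at the saddle point of step 2.

How much bonding do these contacts hold? The two new contacts carry a bond order of 0.43 for C12-C2 and a bond order of 0.40 for C8-O4. The carbon-carbon bond to the ketone carbon is computed with a bond order of 0.33 for C12-C8, and the aldehyde's carbon-oxygen bond with a bond order of 1.27 for C2-O4.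

And the charges on these four atoms? The carbon pair whose bond is given up shows C12 with a charge of -0.36 e and C8 with a charge of 0.48 e. The aldehyde pair shows O4 with a charge of -0.48 e and C2 with a charge of 0.21 e.

What stands on the final side? It is `CC(=O)OC1CCC1O`, with labels `C[C:8]([O:4][CH:2]1[CH:7]([OH:10])[CH2:9][CH2:12]1)=[O:6]`. The molecule has a four-membered carbon ring. Its members are C2, C7, C9 and C12. C2 bears an acetate ester group, in which O4 links it to C8, and C8 carries a methyl group and a double bond to O6. The neighbouring ring carbon C7 bears the hydroxyl group of O10 and the former H6.

What has changed between the two outer structures? From the first structure to the last, by the labels: C9-C7, O10-H6, C12-C2 and C8-O4 are there at the end and were not at the start; C8-C9, O6-H6 and C12-C8 were there at the start and are not at the end.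

How high do the two saddle points stand? A barrier counts from the side before its step, each molecule optimised on its own; all energies are electronic energies, without zero-point or thermal corrections, at B3LYP-D3/TZVP in the gas phase. Energies: the RGD1 data set's own, at B3LYP-D3/TZVP; bond orders and charges: ours, at B3LYP-D3(BJ)/def2-SVP on its geometries; the set tied each saddle point to its reaction by a trained classifier and reports no path followed from any of them at a DFT level.

What are such heights worth once the steps are laid end to end? No number here says that a molecule would take this road. Each step stands in the data set as an entry of its own, and we have laid them end to end: one entry's product is the next entry's reactant, and its energies in the two entries agree within 0.05 kcal/mol. Step by step, in kcal/mol from the starting molecules, a minus sign for below: barrier 17.7, saddle point 17.7, product -45.5; barrier 80.5, saddle point 35.0, product -43.4.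

The first group of statements is about the barriers on either side of the middle structure. From the product of step 1 the way back is lower than the way on: 63.2 kcal/mol back over step 1's saddle point, 80.5 kcal/mol on over step 2's. Judged by electronic energy, step 2 is the slowest step of this chain: its barrier, 80.5 kcal/mol, is the largest, and it is also the largest rise to any later saddle point.

The second group is about heights over the whole chain of steps. The product of step 1 lies 45.5 kcal/mol below the starting molecules; step 2's barrier is 80.5 kcal/mol; so its saddle point lies 35.0 kcal/mol above the starting molecules. The highest point of this chain is the saddle point of step 2, 35.0 kcal/mol above the starting molecules. This chain ends 43.4 kcal/mol below the starting molecules.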